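Question: how high is the barrier for the addition of `N[CH:9]=[O:2]` to `C/[CH:8]=[CH:1]\O`, and by how much does the number move when the level of theory is changed?

Two bonds have to be made, C8-H9 and C1-O2, and one bond, C9-H9, has to break. Written with labels, the step is `C/[CH:8]=[CH:1]\O.N[CH:9]=[O:2]>>C[CH2:8][CH:1](O)[O:2][C-:9]=[NH2+]`. In `N[CH:9]=[O:2]` the hydrogen H9 sits on C9, which also carries the oxygen O2 and the amino group. In `C/[CH:8]=[CH:1]\O` the carbon C1 bears the hydroxyl group and C8 bears the methyl group. H9 passes to C8 while O2 attaches itself to C1, and the product `C[CH2:8][CH:1](O)[O:2][C-:9]=[NH2+]` is drawn with a negative formal charge on C9 and a positive one on nitrogen. At the saddle point the reacting atoms C1, C8, H9, C9 and O2 form a ring of five atoms.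

The structures give the connectivity and nothing about the height of the saddle point. A convention is needed for the energies: what follows is electronic energy at B3LYP-D3(BJ)/def2-SVP in the gas phase wherever nothing else is named, with each barrier counted from the separated molecules.

How high is the climb at the level of the geometry itself? The calculation gives a barrier of 41.1 kcal/mol in electronic energy above the separated molecules at B3LYP-D3(BJ)/def2-SVP in the gas phase.

What does the same functional give once its dispersion term is left out? The calculation gives a barrier of 45.0 kcal/mol in electronic energy above the separated molecules at B3LYP/def2-SVP//B3LYP-D3(BJ)/def2-SVP in the gas phase. For the term itself, at B3LYP-D3(BJ)/def2-SVP, in electronic energy, the D3(BJ) dispersion term lowers the barrier, counted from the separated molecules, by 3.9 kcal/mol.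

What does the other functional, with its own basis set, give for this step? The calculation gives a barrier of 46.2 kcal/mol in electronic energy above the separated molecules at ωB97M-V/def2-TZVP//B3LYP-D3(BJ)/def2-SVP in the gas phase. As for the shift against the level of the geometry, going from B3LYP-D3(BJ)/def2-SVP to ωB97M-V/def2-TZVP//B3LYP-D3(BJ)/def2-SVP, in electronic energy in the gas phase, raises the barrier, counted from the separated molecules, by 5.1 kcal/mol.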